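`CO/[C:3](=[N:5]\C)[N-:2][N+:8]#[C:7]c1ccoc1`

We have one bond to make, C7-N5, in `CO/[C:3](=[N:5]\C)[N-:2][N+:8]#[C:7]c1ccoc1>>CO[c:3]1[n:5](C)[c:7](-c2ccoc2)[n:8][n:2]1`. The drawing marks no bond to break outright. As drawn, from left to right, this step is a ring closure of an N-imidoyl nitrile imine to a 4H-1,2,4-triazole. Let us walk round the structure on the left. C3 carries the methoxy group and is drawn double to N5, which carries the methyl group. N2 bears the negative formal charge and is bonded to C3 and N8. N8 bears the positive formal charge and is drawn triple to C7, the carbon that holds the furan ring. On the right, the chain has closed into a five-membered ring. N2-C3, drawn single on the left, gains double-bond character, while C3-N5 and C7-N8 give up bond order.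

How high is the saddle point on the way there? And when we say "the barrier", which number do we mean, given that one saddle point can carry several?

Let us fix our convention: what follows is electronic energy at ωB97M-V/def2-TZVP on geometries from B3LYP-D3(BJ)/def2-SVP in the gas phase, with each barrier counted from the minimum at the reactant end of the path, wherever nothing else is named. For this step the calculation finds a barrier that comes to 3.9 kcal/mol in electronic energy above the minimum at the reactant end of the path at ωB97M-V/def2-TZVP//B3LYP-D3(BJ)/def2-SVP in the gas phase. That is our bare electronic number, and now we walk along the kinds of energy. Zero-point energy comes in with a barrier that comes to 3.4 kcal/mol in electronic energy with zero-point energy above the minimum at the reactant end of the path at ωB97M-V/def2-TZVP//B3LYP-D3(BJ)/def2-SVP in the gas phase. Enthalpy brings us to a barrier that comes to 3.0 kcal/mol in enthalpy above the minimum at the reactant end of the path at ωB97M-V/def2-TZVP//B3LYP-D3(BJ)/def2-SVP in the gas phase. The harmonic free energy stands at a barrier that comes to 4.1 kcal/mol in free energy (harmonic, 1 atm) above the minimum at the reactant end of the path at ωB97M-V/def2-TZVP//B3LYP-D3(BJ)/def2-SVP in the gas phase. With the low modes treated after Grimme, we read a barrier that comes to 4.0 kcal/mol in free energy (low modes after Grimme, 1 atm) above the minimum at the reactant end of the path at ωB97M-V/def2-TZVP//B3LYP-D3(BJ)/def2-SVP in the gas phase.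

The standard state of a free energy says at which fixed concentration or pressure every species is counted, and that reference is a choice we make. Taking the molar standard state, the harmonic treatment shows a barrier that comes to 4.1 kcal/mol in free energy (harmonic, 1 M) above the minimum at the reactant end of the path at ωB97M-V/def2-TZVP//B3LYP-D3(BJ)/def2-SVP in the gas phase. The Grimme treatment of the low modes, on the same footing, shows a barrier that comes to 4.0 kcal/mol in free energy (low modes after Grimme, 1 M) above the minimum at the reactant end of the path at ωB97M-V/def2-TZVP//B3LYP-D3(BJ)/def2-SVP in the gas phase.

Now we keep the geometries and change the method. Level after level on the same structures (the saddle point and the minima on both sides, from B3LYP-D3(BJ)/def2-SVP), the barrier in electronic energy above the minimum at the reactant end of the path in the gas phase reads 5.4 kcal/mol at B3LYP-D3(BJ)/def2-SVP, 5.0 kcal/mol at B3LYP-D3(BJ)/def2-TZVP, 4.7 kcal/mol at ωB97X-D/6-311+G(d,p), 5.4 kcal/mol at ωB97X-D/def2-SVP and 3.9 kcal/mol at ωB97M-V/def2-TZVP. Let us take the comparisons one at a time, each against the level of the geometry. With B3LYP-D3(BJ)/def2-SVP as the reference, B3LYP-D3(BJ)/def2-TZVP//B3LYP-D3(BJ)/def2-SVP moves the barrier, counted from the minimum at the reactant end of the path, by no more than 0.4 kcal/mol, in electronic energy in the gas phase: the two values count as about the same. The next comparison runs the same way: with B3LYP-D3(BJ)/def2-SVP as the reference, ωB97X-D/6-311+G(d,p)//B3LYP-D3(BJ)/def2-SVP moves the barrier, counted from the minimum at the reactant end of the path, by no more than 0.7 kcal/mol, in electronic energy in the gas phase: the two values count as about the same. Then comes the remaining one: from B3LYP-D3(BJ)/def2-SVP to ωB97X-D/def2-SVP//B3LYP-D3(BJ)/def2-SVP the barrier, counted from the minimum at the reactant end of the path, moves by 0.0 kcal/mol: the two values count as about the same; both barriers are in electronic energy in the gas phase.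

Where does the step lead? The step has a -60.1 kcal/mol reaction energy in electronic energy between the minima at the two ends of the path at ωB97M-V/def2-TZVP//B3LYP-D3(BJ)/def2-SVP in the gas phase. The same step has a -53.0 kcal/mol reaction energy in electronic energy between the minima at the two ends of the path at B3LYP-D3(BJ)/def2-SVP in the gas phase.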